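`c1cc(-c2cn[c:8]([N:7]=[N+:2]=[N-:9])[n:3]c2)co1`

An azide group sits on C8 of a pyrimidine ring, and the ring nitrogen N3 is bonded to that same carbon: `c1cc(-c2cn[c:8]([N:7]=[N+:2]=[N-:9])[n:3]c2)co1>>c1cc(-c2cn[c:8]3[n:7][n:2][n:9][n:3]3c2)co1`

The step drawn here, read from left to right, is an azide-tetrazole ring closure.

What is each molecule? The reactant is a pyrimidine with two substituents. C8 lies between two ring nitrogens, N3 and an unlabelled one, and carries the azide chain of N7, N2 and N9, joined to C8 through N7. On the ring carbon opposite C8 stands a furan ring, bound through the carbon next but one to its oxygen. The chain bears a formal plus charge on N2 and a formal minus charge on N9. The product has no formal charges: it is a fused bicycle in which a five-membered ring of C8, N7, N2, N9 and N3 shares two atoms, C8 and N3, with the six-membered ring.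

Which bonds change? One bond forms: N3-N9, the new bond that closes the five-membered ring. C8-N7, single in the azide, gains double-bond character. N2-N9, drawn double in the azide, is a bond of the new ring in the product.

The zero of every barrier is the reactant at its lowest located minimum; every barrier here is an electronic energy at B3LYP-D3(BJ)/def2-SVP; the geometries are those optimised in the gas phase, and a solvent model enters by single-point energies on them.

For this step the calculation gives a barrier of 24.8 kcal/mol in the gas phase and of 22.7 kcal/mol in a conductor-like polarizable continuum model of acetonitrile: the change of medium shifts the barrier by -2.1 kcal/mol.

With 414 steps of this class counted, the shifts centre on a median of -1.2 kcal/mol, with eight of ten inside -1.8 kcal/mol to -0.5 kcal/mol; this step, itself counted, lies below that span.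

Where a further step of this class comes in, take 1.2 kcal/mol off its barrier in the gas phase to estimate the one in the conductor-like model of acetonitrile, the margin being 0.7 kcal/mol, the farthest that the span runs from its median; the margin tells how well the one medium's barrier can stand in for the other's, nothing on the continuum model's accuracy; more than half of the median shift is margin here (0.7 kcal/mol of 1.2 kcal/mol): the direction carries to a further step, the size much less so.

For the step at hand, 24.8 kcal/mol less 1.2 kcal/mol gives 23.6 kcal/mol; the calculation in the conductor-like model of acetonitrile gives 22.7 kcal/mol, and that leaves 0.9 kcal/mol, outside the margin; without the 1.2 kcal/mol of the rule the gap is 2.1 kcal/mol.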